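In `C/[CH:5]=[CH:7]\C[C:2](=O)[CH:8]=O>>C[CH:5]([CH:8]=O)[CH:7]1C[C:2]1=O` the bonds to be made are C2-C7 and C8-C5, the bond to be broken is C2-C8, and C7-C5 drops to a single bond. The steps of its class are taken from two public data sets and computed anew: those in which the same pattern of bonds between the same elements forms, breaks and changes in order. The reactant is an open chain of six carbons, with two carbonyl groups on adjacent carbons at one end and a carbon-carbon double bond towards the other. C2 is the ketone carbon: it bears its oxygen, a methylene group and C8. C8 is the aldehyde carbon, with its oxygen and one hydrogen, and C2 is its one carbon neighbour. C5 and C7 are the two alkene carbons, each with one hydrogen. C5 carries the methyl group that ends the chain, and C7 carries the methylene group that links it to C2. As drawn, the methyl and methylene groups stand cis across the double bond. The two oxygens of the molecule sit on C2 and C8, and C5 and C7 carry carbon and hydrogen alone. The step is a rearrangement of a single molecule, and reactant and product are isomers. Between the two drawn structures the formyl group, C8 with its oxygen and hydrogen, passes from C2 to C5. New in the product is a three-membered ring of C2, C7 and the methylene carbon, with C2 still a ketone carbon; C5, outside the ring, now bears the formyl group, the methyl group, one hydrogen and C7. At the saddle point the reacting atoms C2, C7, C5 and C8 form a ring of four atoms. Gas phase, electronic energies, barriers from the minimum at the reactant end of the path; the geometries come from B3LYP-D3(BJ)/def2-SVP. From B3LYP/def2-SVP to B3LYP-D3(BJ)/def2-SVP this step's barrier goes from 71.9 kcal/mol to 71.4 kcal/mol: by -0.5 kcal/mol. The 256 steps of its class computed alike show -0.5 kcal/mol in the median for that change, eight of ten between -1.8 kcal/mol and +0.2 kcal/mol: this step lies inside that span. The class's median move, -0.5 kcal/mol, is small: what counts on a next step of this class computed alike is the allowance: the barrier at B3LYP/def2-SVP with the median added came within 1.3 kcal/mol of the barrier at B3LYP-D3(BJ)/def2-SVP in eight of ten or more of these steps. For this step too the sum came within the allowance: 71.4 kcal/mol, 0.0 kcal/mol from its barrier at B3LYP-D3(BJ)/def2-SVP; without the median added the miss is 0.5 kcal/mol; this step is one of the 256 steps counted.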